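Question: for the addition of `[O-][N+]#CBr` to `C=C(C)CC`, which gives `CC[C@]1(C)CON=C1Br`, describe how the bonds change along the computed path, locate the transition state and state the barrier.

Start with the labelled reaction, `Br[C:4]#[N+:5][O-:1].CC[C:7](C)=[CH2:3]>>CC[C@@:7]1(C)[C:4](Br)=[N:5][O:1][CH2:3]1`. In the first partner three reacting atoms stand in a row: C4, N5 and O1. C4 carries the bromine atom and is drawn with a triple bond to N5. N5 bears the formal positive charge and O1, at the end of the chain, the formal negative charge. In the second partner the double bond joins C7 and C3. C7 carries a methyl group and an ethyl group and has no hydrogen. C3 is a plain methylene end.

The product is a ring of five atoms in which C7, C4, N5, O1 and C3 are linked in this sequence. Two bonds form: C4-C7 is a new bond between the carbon with the bromine and the carbon with the two alkyl groups, and O1-C3 is a new bond between the oxygen and the methylene end. C4-N5 drops to a double bond, and C7-C3 drops to a single bond. In the product C7 holds four different groups and is a stereocentre. At the transition state the reacting atoms form a ring of five atoms.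

Three questions are open. How many stages does the path have? Where on it does the transition state lie? How high is the barrier?

Two conventions come before any number. Throughout, bond orders are Wiberg bond orders in the IAO basis. Likewise, energies are given in electronic energy at B3LYP-D3(BJ)/def2-SVP in the gas phase, unless something else is named, and a barrier is counted from the complex of the two partners.

On the number of stages, the path has a single stage.

Now walk the path from the reactant end and look at the two gaps that must close, between C4 and C7 and between O1 and C3. In the calculation, 26% into the stretch of the path in which the bonds change, the electronic energy at B3LYP-D3(BJ)/def2-SVP in the gas phase stands at 12.8 kcal/mol above the complex of the two partners; C4-C7 is 2.35 Å long (bond order 0.21), O1-C3 is 2.40 Å long (0.18).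

Where is the top of the path? According to the computed profile, the transition state lies at 30% of the stretch of the path in which the bonds change. As for its character, judged by how far the bond changes have come, the transition state is early.

How far along the path does each new bond stand at the midpoint of its own change? For the carbon-carbon bond, C4-C7 reaches half of its change at 48% of the stretch of the path in which the bonds change. For the carbon-oxygen bond, O1-C3 reaches half of its change at 53% of that stretch.

Next look at the same two distances on the product side of the top, where the ring is closing. There, 77% into the stretch of the path in which the bonds change, the electronic energy at B3LYP-D3(BJ)/def2-SVP in the gas phase stands at 12.4 kcal/mol below the complex of the two partners; C4-C7 is 1.76 Å long (bond order 0.81), O1-C3 is 1.88 Å long (0.72).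

The last question is the height of the climb. The path's own geometry level yields a barrier of 13.0 kcal/mol in electronic energy above the complex of the two partners at B3LYP-D3(BJ)/def2-SVP in the gas phase. A single-point energy on the same geometries leads to a barrier of 16.4 kcal/mol in electronic energy above the complex of the two partners at ωB97M-V/def2-TZVP//B3LYP-D3(BJ)/def2-SVP in the gas phase.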